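I start with what is drawn. The reactant is `C[Si](C)(C)[C@H:3]1C[CH:7]=[CH:2][CH:8]=[CH:5]1`, a six-membered ring. C3 is the saturated carbon that carries the trimethylsilyl group and H3. Its ring neighbours are a methylene carbon and C5. From C5 a diene runs through C8 and C2 to C7, and C7 is joined to that same methylene carbon. The product is `C[Si](C)(C)[C:3]1=[CH:5][CH:8]=[CH:2][CH2:7]C1`. I commit to the bond changes. H3-C3 breaks. H3-C7 forms. C3-C5 rises to a double bond, and so does C8-C2. C5-C8 drops to a single bond, and so does C2-C7. Silicon ends up on a carbon of the new diene.

How high would the climb be? The forecaster reasoned that the ring already keeps the two termini in a cisoid arrangement, so the saddle point should need little reorganisation. It thought that a six-membered ring is more rigid than a five-membered one (a mistake here, as cyclohexadiene is more flexible than cyclopentadiene) and would keep the termini farther apart, which should push the cost toward the upper end for such shifts. The forecaster assumed that the silyl group weakens the bond from C3 to H3 slightly, so it expected a small relief against a plain ring.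

And the energy of the step? The forecaster judged that silicon on the allylic carbon and silicon on a diene terminus would roughly cancel. It expected a slight edge for the product.

Now I need a convention: unless something else is named, an energy here is an electronic energy at ωB97M-V/def2-TZVP on geometries from B3LYP-D3(BJ)/def2-SVP in the gas phase, and a barrier is counted from the reactant at its lowest located minimum. For this hydrogen shift I get a barrier in electronic energy above the reactant at its lowest located minimum at ωB97M-V/def2-TZVP//B3LYP-D3(BJ)/def2-SVP in the gas phase that comes to 42.4 kcal/mol. On the height of the climb, the blind forecast of 33.0 kcal/mol for the barrier in electronic energy above the reactant at its lowest located minimum at ωB97M-V/def2-TZVP//B3LYP-D3(BJ)/def2-SVP in the gas phase came out 9.4 kcal/mol too low. The blind forecast of -1.5 kcal/mol for the reaction energy in electronic energy between the separate, relaxed molecules of the two sides at ωB97M-V/def2-TZVP//B3LYP-D3(BJ)/def2-SVP in the gas phase came out 0.2 kcal/mol too high, which counts as a hit.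

Next I change the kind of energy, one at a time. With the vibrations' ground level included, going from electronic energy to electronic energy with zero-point energy at B3LYP-D3(BJ)/def2-SVP in the gas phase lowers the barrier, counted from the reactant at its lowest located minimum, by 3.3 kcal/mol. One kind further on, going from electronic energy to enthalpy at B3LYP-D3(BJ)/def2-SVP in the gas phase lowers the barrier, counted from the reactant at its lowest located minimum, by 3.5 kcal/mol. The harmonic free-energy version is a barrier in free energy (harmonic, 1 atm) above the reactant at its lowest located minimum at ωB97M-V/def2-TZVP//B3LYP-D3(BJ)/def2-SVP in the gas phase that comes to 39.2 kcal/mol. The treatment after Grimme places each vibration's entropy between that of a harmonic oscillator and that of a free rotor, closer to the rotor the softer the vibration, while zero-point energy and enthalpy stay harmonic. With that treatment and the other standard state, the calculation yields a barrier in free energy (low modes after Grimme, 1 M) above the reactant at its lowest located minimum at ωB97M-V/def2-TZVP//B3LYP-D3(BJ)/def2-SVP in the gas phase that comes to 39.2 kcal/mol.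

One thing remains, the starting point of the count. Taken from the other zero, the same saddle point has a barrier in electronic energy above the minimum at the reactant end of the path at ωB97M-V/def2-TZVP//B3LYP-D3(BJ)/def2-SVP in the gas phase that comes to 41.0 kcal/mol.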